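Start with the drawing, and you will see most of the story: `C1COC([C@H:1]2[CH:8]=[N:2][CH2:9]2)O1>>C1COC(/[CH:1]=[CH:8]\[N:2]=[CH2:9])O1`. What sits on the reacting atoms? C1 carries one hydrogen and a five-membered ring with two oxygen atoms, joined through the carbon that lies between those oxygens; let us call that group the acetal ring. C8, next to C1, carries one hydrogen and is doubly bonded to N2. N2 has no substituent of its own, only its two ring neighbours. C9 is a methylene end, bonded to N2 and to C1.

Now count the ring. The reactant holds a four-membered ring of C1, C8, N2 and C9, with one double bond in it, C8-N2. C1 is drawn as a stereocentre.

Turn to the right-hand side. Where has C9 gone? You find it at the end of an open chain that runs C1, C8, N2, C9, and the acetal ring still stands on C1. Which link is missing? Only the one between the two ends of that chain, the ring bond opposite the double bond: C1-C9 breaks. No atom finds a new neighbour, and no hydrogen moves. What becomes of the other ring bonds? C1-C8 rises to a double bond, N2-C9 rises to a double bond, and C8-N2 drops to a single bond. The product therefore has one double bond on each side of C8-N2, with a methylene end at C9. It is drawn with the acetal ring and N2 on the same side of the double bond between C1 and C8, and C1 is a stereocentre no longer. None of the bonds inside the acetal ring changes.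

So one ring bond goes and three others change their order in the same step. How high is the pass to be crossed?

No structure was relaxed in a solvent: each number there rests on single points at the gas-phase geometries and is set against the gas phase; energies are electronic, at B3LYP-D3(BJ)/def2-SVP, the barrier counted from the minimum at the reactant end of the path; 0.5 kcal/mol or less counts as about the same.

For this ring opening the calculation gives a barrier of 35.0 kcal/mol in the gas phase.

The conductor-like model raises the barrier by 0.5 kcal/mol in acetonitrile and raises it by 0.3 kcal/mol in toluene: both count as about the same as in the gas phase.

SMD raises the barrier by 1.4 kcal/mol in acetonitrile and raises it by 1.0 kcal/mol in toluene.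

For acetonitrile SMD leaves the barrier 0.9 kcal/mol above the conductor-like model's, the larger of the two gaps between the models.

By charge is meant the IAO charge.

The labelled atoms are C1, the ring carbon that bears the acetal ring, C8 and C9, the other two ring carbons, and N2, the ring nitrogen; at them C1-C9 breaks, C1-C8 and N2-C9 each rise to a double bond, and C8-N2 drops to a single bond.

The labelled atoms bear about as much charge, whatever its sign, at the transition state as at the reactant end of the path.

In every 100 steps computed alike whose labelled atoms bear about as much charge, signs aside, at the transition state, acetonitrile in the conductor-like model lowers the barrier in 48, raises it in 17 and leaves it about the same in 35: this step belongs to the 35 with about the same barrier; in SMD acetonitrile raises this step's barrier.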